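`N#CC[C:5]#[N+:1][S-:9].C/[CH:3]=[N:7]/C`

One position changes in this series, the group on C5, and four groups are tried there: cyanomethyl, hydrogen, difluoromethyl and methyl. With cyanomethyl on C5, the reaction as drawn is `N#CC[C:5]#[N+:1][S-:9].C/[CH:3]=[N:7]/C>>C[C@H:3]1[S:9][N:1]=[C:5](CC#N)[N:7]1C`. The hydrogen member starts from `C#[N+][S-]`, the difluoromethyl member from `FC(F)C#[N+][S-]` and the methyl member from `CC#[N+][S-]`. All four meet the same partner, `C/C=N/C`.

Start with what the four share. Each of the starting chains has three atoms in a row, C5, N1 and S9, with a plus charge drawn on N1 and a minus charge drawn on S9. The partner brings a carbon-nitrogen double bond, with a methyl group on C3 and another on N7. Two new bonds form: C5-N7 and S9-C3. C5-N1 is drawn triple on the left and double on the right, and N7-C3 drops to a single bond. The drawn charges are gone on the product side. The product `C[C@H:3]1[S:9][N:1]=[C:5](CC#N)[N:7]1C` holds a five-membered ring. Its ring atoms are C3, S9, N1, C5 and N7, and the same ring appears in all four members.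

Now the difference. The varied group is bonded directly to C5, the carbon that takes up the new bond to N7. From that group, the way to S9 runs through C5 and N1. The partner's atoms stay the same throughout. Three of the groups attach through a carbon, and hydrogen has no carbon there at all. On that attached carbon, methyl carries three hydrogens, difluoromethyl carries two fluorines and a hydrogen, and cyanomethyl carries a cyano group and two hydrogens. As drawn, the four fall into two pairs. Hydrogen and methyl put nothing but carbon and hydrogen on C5, while cyanomethyl and difluoromethyl each bring other atoms further out from the ring.

Three things are open. How high is the barrier for each member? How far have the new bonds come at the transition state? Which other quantity moves from member to member along with the barrier?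

One convention covers all the energies that come: unless something else is named, an energy here is an electronic energy at ωB97M-V/def2-TZVP on geometries from B3LYP-D3(BJ)/def2-SVP in the gas phase, and a barrier is counted from the separated molecules. The calculation ranks the four members in rising order of the barrier in electronic energy above the separated molecules at ωB97M-V/def2-TZVP//B3LYP-D3(BJ)/def2-SVP in the gas phase: the cyanomethyl member, -1.0 kcal/mol, and the difluoromethyl member, -0.4 kcal/mol, about the same; the methyl member, 3.3 kcal/mol, and the hydrogen member, 3.7 kcal/mol, about the same. The series spans a range of 4.7 kcal/mol between the lowest and the highest value of the barrier in electronic energy above the separated molecules at ωB97M-V/def2-TZVP//B3LYP-D3(BJ)/def2-SVP in the gas phase in the series. Beside it stands a range of 4.7 kcal/mol between the lowest and the highest value of the barrier in electronic energy above the separated molecules at B3LYP-D3(BJ)/def2-SVP in the gas phase in the series.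

Next, the transition state itself, and how far each new bond has come there. The charges are IAO charges and the bond orders are of Wiberg's kind, in the IAO basis, at B3LYP-D3(BJ)/def2-SVP. With that in hand, the transition state is early in all four members. In the calculation, C5-N7 stands at 28% of its change in bond order at the transition state of the cyanomethyl member, and S9-C3 stands at 13% of its change in bond order. Turning to hydrogen, C5-N7 stands at 26% of its change in bond order at the transition state of the hydrogen member, and S9-C3 stands at 14% of its change in bond order. On the difluoromethyl side, C5-N7 stands at 26% of its change in bond order at the transition state of the difluoromethyl member, and S9-C3 stands at 13% of its change in bond order. With methyl on C5, C5-N7 stands at 27% of its change in bond order at the transition state of the methyl member, and S9-C3 stands at 19% of its change in bond order.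

Charges are the next thing a chemist reaches for. What does S9, the far end of the chain, carry at the transition state? The computed structures have -0.14 e on S9 at the transition state of the cyanomethyl member and -0.13 e on S9 at the transition state of the hydrogen member. The other two members have -0.11 e on S9 at the transition state of the difluoromethyl member and -0.14 e on S9 at the transition state of the methyl member.

The varied group sits on C5. The atom to read now is that carbon. The optimised structures stand in rising order of the charge on C5 at the transition state: the hydrogen member, -0.01 e; the difluoromethyl member, 0.10 e; the cyanomethyl member, 0.14 e; the methyl member, 0.17 e. Does the charge on C5 go along with the barrier here?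

Among the four members, in two of the four pairs that differ in both, the lower barrier in electronic energy above the separated molecules at ωB97M-V/def2-TZVP//B3LYP-D3(BJ)/def2-SVP in the gas phase goes with the more negative charge on C5 at the transition state, in the other two with the more positive: the two do not go one way together.

Now the reaction energies. Going from the separate molecules to the ring, the four members come out in rising order of the reaction energy in electronic energy between the separate, relaxed molecules of the two sides at ωB97M-V/def2-TZVP//B3LYP-D3(BJ)/def2-SVP in the gas phase: the difluoromethyl member, -55.5 kcal/mol; the cyanomethyl member, -54.4 kcal/mol; the hydrogen member, -49.0 kcal/mol; the methyl member, -45.8 kcal/mol. Does the reaction energy go along with the barrier here?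

Among the four members, in every pair that differs in both, the lower barrier in electronic energy above the separated molecules at ωB97M-V/def2-TZVP//B3LYP-D3(BJ)/def2-SVP in the gas phase goes with the lower reaction energy between the separate, relaxed molecules of the two sides.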